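We begin with the frontier orbitals of the two molecules on the board, and first we name them: partner A is `C[C:3](C#N)=[N+:4]=[N-:1]`, which bears N1, C3 and N4, and partner B is `C[C:5](C)=[N:8]C(F)(F)F`, which bears C5 and N8. For partner A we write down the HOMO of partner A at -6.7 eV at B3LYP-D3(BJ)/def2-SVP and the LUMO of partner A at -2.4 eV at B3LYP-D3(BJ)/def2-SVP. For partner B we write down the HOMO of partner B at -7.7 eV at B3LYP-D3(BJ)/def2-SVP and the LUMO of partner B at -1.2 eV at B3LYP-D3(BJ)/def2-SVP. Which partner hands electrons to which? Pairing each filled level with the empty level opposite, we find that the gap from the HOMO of partner A to the LUMO of partner B at B3LYP-D3(BJ)/def2-SVP, 5.5 eV, and the gap from the HOMO of partner B to the LUMO of partner A at B3LYP-D3(BJ)/def2-SVP, 5.4 eV, are about the same. The orbitals leave that question open, and we carry it along.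

Now the whole step as drawn: `C[C:3](C#N)=[N+:4]=[N-:1].C[C:5](C)=[N:8]C(F)(F)F>>C[C@@:3]1(C#N)[N:4]=[N:1][N:8](C(F)(F)F)[C:5]1(C)C`. As drawn, from left to right, this step is a 1,3-dipolar cycloaddition of a diazo compound to an imine.

Let us read the structures. C3-C5 forms and N1-N8 forms, and the product has a five-membered ring of C3, N4, N1, N8 and C5. C3-N4 drops to a single bond, and C5-N8 drops to a single bond. C3 carries a methyl group and the cyano group, C5 carries two methyl groups, and N8 carries the trifluoromethyl group. How long are the new bonds at the saddle point, and which of them has come further?

By bond order is meant the Wiberg bond order in the IAO basis, by charge the IAO charge, at B3LYP-D3(BJ)/def2-SVP. The optimised saddle point has 2.06 Å for C3-C5 and 2.10 Å for N1-N8 at the transition state. Its bond orders are a bond order of 0.48 for C3-C5 and a bond order of 0.35 for N1-N8. In terms of progress, C3-C5 has made 52% of its change in bond order, and N1-N8 has made 31% of its change in bond order. C3-C5 is further along than N1-N8 at the transition state. The two new bonds show a synchronicity of 0.75 at the transition state.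

Where on the path are we? The saddle point is central, and the path has a single stage.

Back to our open question: which way has charge moved? At this point, partner A has given up 0.15 e of charge at the transition state, and partner B has taken up 0.15 e of charge at the transition state.

What does it cost to bend each partner into shape? Before any energy goes on the board, we note that unless something else is named, an energy here is an electronic energy with zero-point energy at ωB97M-V/def2-TZVP on geometries from B3LYP-D3(BJ)/def2-SVP in the gas phase, and a barrier is counted from the complex of the two partners. For the bending, the electronic distortion energy of partner A at B3LYP-D3(BJ)/def2-SVP in the gas phase, 28.0 kcal/mol, is larger than that of partner B, 16.9 kcal/mol. Against that cost stands an electronic interaction energy of -26.4 kcal/mol between the two distorted partners at the transition state at B3LYP-D3(BJ)/def2-SVP in the gas phase.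

How high is the climb? The calculation arrives at a 30.2 kcal/mol barrier in electronic energy with zero-point energy above the complex of the two partners at ωB97M-V/def2-TZVP//B3LYP-D3(BJ)/def2-SVP in the gas phase. And where does the step end? It ends with a -4.5 kcal/mol reaction energy in electronic energy with zero-point energy between the minima at the two ends of the path at ωB97M-V/def2-TZVP//B3LYP-D3(BJ)/def2-SVP in the gas phase.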